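`Cl/[CH:2]=[CH:4]/[CH:9]=[CH2:5].O=C[C:1](Cl)=[CH2:3]`

The ring to look at has six atoms, C3, C1, C2, C4, C9 and C5, and it is the ring that the reacting atoms form at the saddle point of this step: `Cl/[CH:2]=[CH:4]/[CH:9]=[CH2:5].O=C[C:1](Cl)=[CH2:3]>>O=C[C@@:1]1(Cl)[C@H:2](Cl)[CH:4]=[CH:9][CH2:5][CH2:3]1`. As drawn, from left to right, this step is a Diels-Alder reaction. What has to be known before any energy is worth reading? The structures come first. In `[CH2:5]=[CH:9]/[CH:4]=[CH:2]/Cl` a chain of four carbons runs C2, C4, C9, C5, with chlorine on C2. In `[CH2:3]=[C:1](Cl)C=O` the carbon C1 carries chlorine and the formyl group, and C3 is the methylene end. Two bonds form, C5-C3 and C2-C1. C9-C4 rises to a double bond, and C5-C9, C4-C2 and C3-C1 each drop to a single bond. The saddle point in question is exo, with the formyl group as the reference group, and s-cis at the carbonyl group on C1.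

Where do the geometries come from? The saddle point and the minima on both sides were optimised at B3LYP-D3(BJ)/def2-SVP, and every other level here is a single point on those geometries. So two things stay open. How high is the barrier at the geometry's own level, and what becomes of that number at each of the other levels?

One convention has to be fixed before any energy can be named: unless something else is named, an energy here is an electronic energy at B3LYP-D3(BJ)/def2-SVP in the gas phase and a barrier is counted from the separated molecules. For the climb to the saddle point, the calculation has a barrier of 7.9 kcal/mol at B3LYP-D3(BJ)/def2-SVP in the gas phase, in electronic energy, above the separated molecules. Across the whole step, the balance is a -45.7 kcal/mol reaction energy at B3LYP-D3(BJ)/def2-SVP in the gas phase, in electronic energy, between the separate, relaxed molecules of the two sides.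

What happens if the functional stays and the basis set is exchanged? This single point brings a barrier of 11.3 kcal/mol at B3LYP-D3(BJ)/def2-TZVP//B3LYP-D3(BJ)/def2-SVP in the gas phase, in electronic energy, above the separated molecules. Its counterpart for the whole step is a -37.5 kcal/mol reaction energy at B3LYP-D3(BJ)/def2-TZVP//B3LYP-D3(BJ)/def2-SVP in the gas phase, in electronic energy, between the separate, relaxed molecules of the two sides. And the size of the shift? In electronic energy in the gas phase, the change from B3LYP-D3(BJ)/def2-SVP to B3LYP-D3(BJ)/def2-TZVP//B3LYP-D3(BJ)/def2-SVP raises the barrier, counted from the separated molecules, by 3.4 kcal/mol.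

What remains to be asked is what another functional gives on these geometries. The next single point yields a barrier of 14.4 kcal/mol at M06-2X/def2-TZVP//B3LYP-D3(BJ)/def2-SVP in the gas phase, in electronic energy, above the separated molecules. For the whole step it yields a -43.9 kcal/mol reaction energy at M06-2X/def2-TZVP//B3LYP-D3(BJ)/def2-SVP in the gas phase, in electronic energy, between the separate, relaxed molecules of the two sides. Measured against the starting level, what is the shift? In electronic energy in the gas phase, the change from B3LYP-D3(BJ)/def2-SVP to M06-2X/def2-TZVP//B3LYP-D3(BJ)/def2-SVP raises the barrier, counted from the separated molecules, by 6.5 kcal/mol.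

One further level is left to check in the same way. Here the calculation arrives at a barrier of 16.3 kcal/mol at ωB97X-D/def2-TZVP//B3LYP-D3(BJ)/def2-SVP in the gas phase, in electronic energy, above the separated molecules. The step as a whole comes out as a -43.3 kcal/mol reaction energy at ωB97X-D/def2-TZVP//B3LYP-D3(BJ)/def2-SVP in the gas phase, in electronic energy, between the separate, relaxed molecules of the two sides. The same question closes the series: how large is the shift? In electronic energy in the gas phase, the change from B3LYP-D3(BJ)/def2-SVP to ωB97X-D/def2-TZVP//B3LYP-D3(BJ)/def2-SVP raises the barrier, counted from the separated molecules, by 8.4 kcal/mol.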